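Take the two partners as drawn, `C/[CH:9]=[CH:7]/[CH:5]=[CH2:2]` and `COCC[CH:1]=[O:3]`. What sits on the atoms that are going to react? Along the four-carbon chain, C9 carries a methyl group and C2 is a methylene end, with C7 and C5 between them. In the aldehyde, C1 is double-bonded to O3 and carries a chain of two methylene groups that ends in a methoxy group.

Now the whole change, with the labels kept: `C/[CH:9]=[CH:7]/[CH:5]=[CH2:2].COCC[CH:1]=[O:3]>>COCC[C@@H:1]1[C@H:9](C)[CH:7]=[CH:5][CH2:2][O:3]1`. The step drawn here, read from left to right, is a hetero-Diels-Alder reaction of a diene with a heterodienophile.

What can you read off the drawing? Two bonds form, C9-C1 and C2-O3. C1-O3, C9-C7 and C5-C2 each drop to a single bond, and C7-C5 rises to a double bond. The product is a ring of six atoms with oxygen in it, and the methyl group and the methoxy chain stand on neighbouring ring carbons.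

Where does the calculation stand? The saddle point and the minima on both sides were optimised at B3LYP-D3(BJ)/def2-SVP. That saddle point is endo, and at it the reacting atoms form a ring of six atoms. Every other level here is a single point on those structures. Two questions stay open. How high is the barrier at each level? How far does that number differ from one level to the next?

Here the level is B3LYP-D3(BJ)/def2-SVP in the gas phase, energies are told in electronic energy and a barrier is measured from the separated molecules, save where something else is named. Begin with the level that found the structures, which has a barrier of 23.2 kcal/mol above the separated molecules, in electronic energy at B3LYP-D3(BJ)/def2-SVP in the gas phase. What does a single point with the same basis set give? Next comes a barrier of 32.2 kcal/mol above the separated molecules, in electronic energy at B3LYP/def2-SVP//B3LYP-D3(BJ)/def2-SVP in the gas phase. Change the basis set and you have a barrier of 31.2 kcal/mol above the separated molecules, in electronic energy at B3LYP/6-31G(d)//B3LYP-D3(BJ)/def2-SVP in the gas phase. With another functional and another basis set, the calculation yields a barrier of 26.7 kcal/mol above the separated molecules, in electronic energy at M06-2X/6-311+G(d,p)//B3LYP-D3(BJ)/def2-SVP in the gas phase.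

And the two sides of the reaction? In the same order, the level of the structures has a reaction energy of -24.9 kcal/mol between the separate, relaxed molecules of the two sides, in electronic energy at B3LYP-D3(BJ)/def2-SVP in the gas phase. The next single point has a reaction energy of -17.2 kcal/mol between the separate, relaxed molecules of the two sides, in electronic energy at B3LYP/def2-SVP//B3LYP-D3(BJ)/def2-SVP in the gas phase. Then comes a reaction energy of -16.9 kcal/mol between the separate, relaxed molecules of the two sides, in electronic energy at B3LYP/6-31G(d)//B3LYP-D3(BJ)/def2-SVP in the gas phase. The remaining level has a reaction energy of -27.3 kcal/mol between the separate, relaxed molecules of the two sides, in electronic energy at M06-2X/6-311+G(d,p)//B3LYP-D3(BJ)/def2-SVP in the gas phase.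

Now set each single point against the level of the structures. Take the same basis set again: from B3LYP-D3(BJ)/def2-SVP to B3LYP/def2-SVP//B3LYP-D3(BJ)/def2-SVP the barrier, counted from the separated molecules, rises by 9.0 kcal/mol; both barriers are in electronic energy in the gas phase. Turn to the other basis set: from B3LYP-D3(BJ)/def2-SVP to B3LYP/6-31G(d)//B3LYP-D3(BJ)/def2-SVP the barrier, counted from the separated molecules, rises by 8.0 kcal/mol (this shift includes the effect of dropping the dispersion correction); both barriers are in electronic energy in the gas phase. And what of the remaining level? Here, from B3LYP-D3(BJ)/def2-SVP to M06-2X/6-311+G(d,p)//B3LYP-D3(BJ)/def2-SVP the barrier, counted from the separated molecules, rises by 3.5 kcal/mol; both barriers are in electronic energy in the gas phase.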